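`C1CC1[N+:4](=[CH2:1])[O-:6].FC(F)(F)[CH:2]=[CH2:5]`

Which quantity changes along with the barrier when the group on N4 of the dipole is varied in its cycloaddition to an alkene bearing a trifluoromethyl group?

The one position that varies is the group on N4, and four groups are tried there: cyclopropyl, ethyl, (methoxycarbonyl)methyl and phenyl. The cyclopropyl member serves as the drawing for all four: `C1CC1[N+:4](=[CH2:1])[O-:6].FC(F)(F)[CH:2]=[CH2:5]>>FC(F)(F)[C@H:2]1[CH2:1][N:4](C2CC2)[O:6][CH2:5]1`. Its dipole is `C1CC1[N+:4](=[CH2:1])[O-:6]`, its alkene is `FC(F)(F)[CH:2]=[CH2:5]`, and its product is `FC(F)(F)[C@@H]1CON(C2CC2)C1`.

All members share the same bond changes. Two bonds form, C1-C2 and O6-C5. C1-N4 and C2-C5, drawn double in the reactants, each drop to a single bond. The formal charges on N4 and O6 are gone in the drawn product. The reacting atoms form a ring of five atoms at the transition state. In the drawn product the ring runs N4, C1, C2, C5, O6 and back to N4. C2 carries the trifluoromethyl group, so that group stands next to C1, and O6 is bound to the methylene carbon C5.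

The alkene is the same throughout, and the difference between the members sits on the dipole alone. N4 takes no new bond itself. It is bonded to C1 and O6, the two atoms of the dipole that do, so N4 lies between the varied group and each forming bond. By the atom attached to N4, the members fall into two groups. Three have a saturated carbon there: the cyclopropyl member, through one carbon of its three-membered ring; the ethyl member `[CH2:1]=[N+:4]([O-:6])CC`, through a two-carbon chain; and the (methoxycarbonyl)methyl member `[CH2:1]=[N+:4]([O-:6])CC(=O)OC`, where one methylene stands between N4 and the ester group. The phenyl member `[CH2:1]=[N+:4]([O-:6])c1ccccc1` stands apart, with N4 bound directly to a carbon of a benzene ring.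

How high is the climb in each member? Unless something else is named, barriers are counted from the separated molecules and given in electronic energy, in the gas phase, at ωB97M-V/def2-TZVP//B3LYP-D3(BJ)/def2-SVP. Across the four dipoles, the calculation finds, in rising order of the barrier in electronic energy above the separated molecules at ωB97M-V/def2-TZVP//B3LYP-D3(BJ)/def2-SVP in the gas phase: the phenyl member, 6.0 kcal/mol; the (methoxycarbonyl)methyl member, 8.1 kcal/mol; the ethyl member, 9.5 kcal/mol, and the cyclopropyl member, 10.0 kcal/mol, about the same. That ordering spans a range of 4.0 kcal/mol between the lowest and the highest value of the barrier in electronic energy above the separated molecules at ωB97M-V/def2-TZVP//B3LYP-D3(BJ)/def2-SVP in the gas phase in the series.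

The first quantity to set beside these barriers is the energy of the whole reaction, from the separate reactants to the ring. Over the four members, in rising order of the reaction energy in electronic energy between the separate, relaxed molecules of the two sides at ωB97M-V/def2-TZVP//B3LYP-D3(BJ)/def2-SVP in the gas phase: the phenyl member, -40.7 kcal/mol; the (methoxycarbonyl)methyl member, -38.9 kcal/mol; the cyclopropyl member, -36.9 kcal/mol, and the ethyl member, -36.1 kcal/mol, about the same.

Does the reaction energy go along with the barrier here?

Among the four members, in every pair that differs in both, the lower barrier in electronic energy above the separated molecules at ωB97M-V/def2-TZVP//B3LYP-D3(BJ)/def2-SVP in the gas phase goes with the lower reaction energy between the separate, relaxed molecules of the two sides.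

Next comes the transition state itself. For this part, bond orders are Wiberg bond orders in the IAO basis, at B3LYP-D3(BJ)/def2-SVP.

How far have the two new bonds come on average at that point? On average the two forming bonds stand at 40% of their change in bond order at the transition state of the cyclopropyl member, and the transition state of the cyclopropyl member is central. On average the two forming bonds stand at 38% of their change in bond order at the transition state of the ethyl member, while the transition state of the ethyl member is early. Then on average the two forming bonds stand at 36% of their change in bond order at the transition state of the (methoxycarbonyl)methyl member, and the transition state of the (methoxycarbonyl)methyl member is early. Lastly, on average the two forming bonds stand at 34% of their change in bond order at the transition state of the phenyl member, and the transition state of the phenyl member is early.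

How evenly do the two new bonds share that progress? The optimised structures give a synchronicity of 0.99 at the transition state of the cyclopropyl member and a synchronicity of 0.97 at the transition state of the ethyl member. Beside these stand a synchronicity of 0.97 at the transition state of the (methoxycarbonyl)methyl member and a synchronicity of 1.00 at the transition state of the phenyl member.

Where do C1-C2 and O6-C5 stand one by one in the member with the ester group? C1-C2 has covered 35% of the way to its product bond order at the transition state of the (methoxycarbonyl)methyl member, and O6-C5 has covered 38% of the way to its product bond order. At the transition state of the (methoxycarbonyl)methyl member, O6-C5 and C1-C2 are about equally far along.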